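Let us put on the board what the forecaster could see, and what not. It had the two drawn molecules, the list of bonds that change, and the question; it had no energy, no length and no bond order from any calculation. The step itself is `O=[C:8]=[O:9].C#[C:1]/[C:4](CC)=[N:2]\[H]>>C#[C:1][C:8](=O)[OH:9].CC[C:4]#[N:2]`. To fix names, partner A is `[H]/[N:2]=[C:4](\[C:1]#C)CC`, which bears C1, N2, C4 and H2, and partner B is `O=[C:8]=[O:9]`, which bears C8 and O9.

We can read the bookkeeping straight off the drawing. The alkynyl carbon C1 leaves C4, so C4-C1 breaks. The same carbon attaches to the carbon of the other molecule, so C8-C1 forms. The hydrogen on nitrogen moves across: N2-H2 breaks and O9-H2 forms. What stays on one side is the nitrile `CC[C:4]#[N:2]`, and on the other side the acid `C#[C:1][C:8](=O)[OH:9]`. The reacting atoms C1, C4, N2, H2, O9 and C8 close a ring of six at the saddle point.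

Now the reasoning from the structures alone. The forecaster reasoned that the linear triatomic partner would have to bend and accept a carbon nucleophile, and that it should be a poor electrophile. It thought that the carbon-carbon bond to be cut should be short and strong. The forecaster argued that nothing catalyses the step and that both closed-shell partners should be rather inert. It expected some relief from the nitrile that is gained, and it expected an alkynyl carbon to tolerate partial negative charge as it departs. The forecaster concluded that the barrier should be high, and it committed to one value. For the geometry, the forecaster assumed that carbon-carbon bonds in cyclic transfers of this kind should form late, so that the new one would still be long at the saddle point. The hydrogen was expected to stand roughly midway between nitrogen and oxygen. With old bonds partly cut and new ones partly made, the forecaster judged that the transition state would be central.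

We turn to the optimised saddle point and take the carbon-carbon contact to begin with. The structure has C8-C1 measuring 1.64 Å at the transition state, on the way to C8-C1 measuring 1.47 Å at the product end of the path. The blind forecast of 2.20 Å for C8-C1 at the transition state came out 0.56 Å too long. The bond that C1 gives up starts as C4-C1 measuring 1.45 Å at the reactant end of the path and appears at the saddle point as C4-C1 measuring 1.84 Å at the transition state.

Then the hydrogen. On the nitrogen side we have N2-H2 measuring 1.03 Å at the reactant end of the path and N2-H2 measuring 1.19 Å at the transition state. On the oxygen side the saddle point shows O9-H2 measuring 1.29 Å. For this distance, the forecast of 1.30 Å for O9-H2 came out 0.01 Å too long, which counts as a hit.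

How far has each bond come? A word on definitions: charges are IAO charges and bond orders are Wiberg bond orders in the IAO basis, at B3LYP-D3(BJ)/def2-SVP. For the new carbon-carbon bond, C8-C1 has covered 73% of the way to its product bond order at the transition state, and for the new bond to hydrogen, O9-H2 has covered 45% of the way to its product bond order. On the breaking side, C4-C1 has covered 51% of the way to its product bond order, while N2-H2 has covered 47% of the way to its product bond order. Over the whole set, the four forming and breaking bonds have made 54% of their change in bond order on average. The calculation also assigns a synchronicity of 0.88 at the transition state, and the path runs in one stage. On where the saddle point lies along the path, the blind forecast that the transition state would be central holds: the transition state is central.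

Electrons move between the two molecules as well: partner A has given up 0.32 e of charge at the transition state, and partner B has taken up 0.32 e of charge at the transition state.

What is left is the height of the climb, and we need a convention for it: what follows is electronic energy at ωB97M-V/def2-TZVP on geometries from B3LYP-D3(BJ)/def2-SVP in the gas phase wherever nothing else is named, with each barrier counted from the complex of the two partners. Between the two ends the path comes with a 14.7 kcal/mol reaction energy in electronic energy between the minima at the two ends of the path at ωB97M-V/def2-TZVP//B3LYP-D3(BJ)/def2-SVP in the gas phase. We can ask what each molecule pays to reach its shape at the saddle point, and here the 59.4 kcal/mol of electronic energy to distort partner A, the 44.2 kcal/mol of electronic energy to distort partner B and the electronic interaction energy of -49.9 kcal/mol between them add up to the barrier of 53.7 kcal/mol in electronic energy above the separated molecules at B3LYP-D3(BJ)/def2-SVP in the gas phase. Counted from the complex, M06-2X returns a barrier of 64.3 kcal/mol in electronic energy above the complex of the two partners at M06-2X/def2-TZVP//B3LYP-D3(BJ)/def2-SVP in the gas phase. The reference functional of our convention yields a barrier of 65.9 kcal/mol in electronic energy above the complex of the two partners at ωB97M-V/def2-TZVP//B3LYP-D3(BJ)/def2-SVP in the gas phase. Against that number, the blind forecast of 46.0 kcal/mol for the barrier in electronic energy above the complex of the two partners at ωB97M-V/def2-TZVP//B3LYP-D3(BJ)/def2-SVP in the gas phase came out 19.9 kcal/mol too low.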